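Notes to self on the azide step. Start at the reactant end, with every bond still as drawn on the left: the azide `[N-]=[N+]=Nc1ccc(Cl)cc1` and the alkene `C/C=C\OC(F)(F)F`, two separate molecules. The whole step, with labels on the reacting atoms: `Clc1ccc([N:8]=[N+:4]=[N-:9])cc1.C/[CH:3]=[CH:6]\OC(F)(F)F>>C[C@@H:3]1[N:9]=[N:4][N:8](c2ccc(Cl)cc2)[C@@H:6]1OC(F)(F)F`. The step drawn here, read from left to right, is a 1,3-dipolar cycloaddition of an azide to an alkene.

The azide chain runs N8, N4, N9. N8 is the nitrogen attached to the benzene ring, with the chlorine para to it on that ring. N4 carries the formal plus charge and N9, the terminal nitrogen, carries the formal minus charge. In the alkene, C3 and C6 share the double bond; C3 bears the methyl group, and C6 bears the trifluoromethoxy group through its oxygen. Each of these two carbons also holds one hydrogen.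

Now the right-hand side. Two bonds form, N8-C6 and N9-C3, so a ring closes. That ring has five atoms: C3, N9, N4, N8, C6. N8, with its benzene ring, is bonded to C6, the carbon with the trifluoromethoxy group; N9 is bonded to C3, the carbon with the methyl group. C6-C3 drops to a single bond. N8-N4 drops to a single bond. N9-N4 is drawn double on both sides. The formal charges on N4 and N9 are gone in the drawn product, and C3 and C6 are both stereocentres there. The benzene ring, the chlorine and the three fluorines are drawn alike on both sides.

Conventions for these notes: unless the sentence names something else, read every energy as electronic energy at B3LYP-D3(BJ)/def2-SVP in the gas phase and every barrier as measured from the complex of the two partners. Likewise, charges are IAO charges and bond orders are Wiberg bond orders in the IAO basis.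

Where does the transition state lie? The transition state is reached at 40% of the stretch of the path in which the bonds change. The pairs to watch are N8 with C6 and N9 with C3: once 40% of the stretch of the path in which the bonds change lies behind, the electronic energy at B3LYP-D3(BJ)/def2-SVP in the gas phase has come to 22.1 kcal/mol above the complex of the two partners; N8-C6 measures 2.19 Å (bond order 0.30), N9-C3 measures 2.07 Å (0.39).

How high is the barrier, then? The step carries a barrier of 22.1 kcal/mol above the complex of the two partners, in electronic energy at B3LYP-D3(BJ)/def2-SVP in the gas phase. The same saddle point carries a barrier of 26.2 kcal/mol above the complex of the two partners, in electronic energy at ωB97M-V/def2-TZVP//B3LYP-D3(BJ)/def2-SVP in the gas phase.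

How far have the bond changes come at the transition state? Judged by how far the bond changes have come at the transition state, 35% on average (under 40% early, over 60% late), the transition state is early; the per cent of the stretch says where it lies on the way, which is another measure. Along the path the bonds change in one stage.

Then the same pairs once more, N8 with C6 and N9 with C3: once 96% of the stretch of the path in which the bonds change lies behind, the electronic energy at B3LYP-D3(BJ)/def2-SVP in the gas phase has come to 10.4 kcal/mol below the complex of the two partners; N8-C6 measures 1.60 Å (bond order 0.89), N9-C3 measures 1.51 Å (0.96). At 96% of that stretch the path is not yet at its end: the energy there lies 12.3 kcal/mol above the minimum at the product end of the path. The calculation finds a reaction energy that comes to -22.7 kcal/mol between the minima at the two ends of the path, in electronic energy at B3LYP-D3(BJ)/def2-SVP in the gas phase.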